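I start from the reaction as drawn: `C[O:5][C:9](=O)[C@H:1](C)[O:6]O>>C[O:5][C@H:1](C)[C:9](=O)[O:6]O`.

The forecaster's first thought was of an exchange: the two carbons would trade their oxygen partners. I read the structures before going on. C1 carries a hydrogen, a methyl group and the hydroperoxy oxygen O6. C9 is the ester carbon, joined to C1, with its carbonyl oxygen and the methoxy oxygen O5. C1-O6 breaks and C9-O5 breaks. C1-O5 forms and C9-O6 forms.

Now the forecast, as I would retell it. The forecaster reasoned that O5 and O6 would have to bridge C1 and C9 at once. It judged that bridging costly. It reasoned that two polar bonds would break while the new ones were only partly formed, and it expected the barrier to pay for both. The forecaster judged the two sides close in energy, with one carbonyl, one peroxide link and one ether-type bond expected on each. It concluded that a near-symmetric exchange should have a central transition state. It expected both bonds at C9 to be partly formed there, with the breaking C9-O5 and the forming C9-O6 at one common length.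

That is the forecast. I turn to the calculation and take one thing at a time. The reacting atoms form a ring of four atoms at the transition state. I take that as my frame.

I begin at C9, with the bond that goes. The reactant has C9-O5 measuring 1.35 Å at the reactant end of the path. The optimised transition state has C9-O5 measuring 2.02 Å at the transition state. The forecast of 1.95 Å for C9-O5 is 0.07 Å shorter than the calculated value and counts as a hit.

Now the partner on the same carbon. The product has C9-O6 measuring 1.35 Å at the product end of the path. In the transition state I find C9-O6 measuring 2.16 Å at the transition state. For this distance, the forecast of 1.95 Å for C9-O6 is 0.21 Å shorter than the calculated value.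

On to C1. The reactant shows C1-O6 measuring 1.41 Å at the reactant end of the path, and the transition state shows C1-O6 measuring 1.92 Å at the transition state. The new bond on this carbon appears as C1-O5 measuring 1.83 Å. The product then has C1-O5 measuring 1.39 Å at the product end of the path.

What moves at the saddle point? I see a single imaginary frequency of 776i cm-1. Of the stretching of the four forming and breaking bonds in the imaginary mode, C1-O5 makes up 35%. Of the stretching of the four forming and breaking bonds in the imaginary mode, C1-O6 makes up 35%.

Lengths alone leave me short, so I go to electrons. By bond order is meant the Wiberg bond order in the IAO basis, by charge the IAO charge, at B3LYP-D3(BJ)/def2-SVP. The two forming bonds show C1-O5 with a bond order of 0.45 at the transition state and C9-O6 with a bond order of 0.16. The two breaking bonds show C1-O6 with a bond order of 0.37 and C9-O5 with a bond order of 0.23.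

How far has each one come? C9-O5 has made 81% of its change in bond order. C9-O6 has made 12% of its change in bond order. The four forming and breaking bonds have made 50% of their change in bond order on average. I also note a synchronicity of 0.71 at the transition state. As for the position along the path, the blind forecast that the transition state would be central holds: this is a central transition state. Along the path C9-O6 lags behind C9-O5. The path runs in two stages through a single transition state, with no minimum between them.

Next I check the charge on the two oxygens. One site goes from -0.22 e on O6 at the reactant end of the path to -0.42 e on O6 at the transition state. The other goes from -0.32 e on O5 at the reactant end of the path to -0.52 e on O5 at the transition state.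

Only the energy remains. Barriers are counted from the minimum at the reactant end of the path; unless something else is named they are given in electronic energy, in the gas phase, at M06-2X/def2-TZVP//B3LYP-D3(BJ)/def2-SVP. Across the step I get a reaction energy in electronic energy between the minima at the two ends of the path at M06-2X/def2-TZVP//B3LYP-D3(BJ)/def2-SVP in the gas phase that comes to -2.7 kcal/mol.

And how high is the climb? The barrier in electronic energy above the minimum at the reactant end of the path in the gas phase, always with the saddle point and the minima on both sides as optimised at B3LYP-D3(BJ)/def2-SVP, comes to 92.9 kcal/mol at B3LYP-D3(BJ)/def2-SVP, 93.7 kcal/mol at ωB97M-V/def2-TZVP and 98.4 kcal/mol at M06-2X/def2-TZVP. The blind forecast of 55.0 kcal/mol for the barrier in electronic energy above the minimum at the reactant end of the path at M06-2X/def2-TZVP//B3LYP-D3(BJ)/def2-SVP in the gas phase lies 43.4 kcal/mol under the calculated value.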